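`Cc1ccc(/[CH:4]=[CH:6]/[CH2:7][B:9]2OCCO2)cc1`

Notes on one boron shift, six aryl groups.

Start with the drawing. C4 carries the aryl group, and that is the one place where the six members differ. Next to it sits C6, joined to C4 by the drawn double bond, and then comes C7, a methylene end that holds the boron B9. B9 also bears two ring oxygens. Counted as drawn, the boron-containing ring has five atoms: boron, two oxygens and two carbons. Take the 4-methylphenyl member as the template: the reactant is `Cc1ccc(/[CH:4]=[CH:6]/[CH2:7][B:9]2OCCO2)cc1`, and the whole step is `Cc1ccc(/[CH:4]=[CH:6]/[CH2:7][B:9]2OCCO2)cc1>>Cc1ccc([C@H:4]([CH:6]=[CH2:7])[B:9]2OCCO2)cc1`.

Reading the two sides against each other, B9-C4 forms and B9-C7 breaks. C7-C6 rises to a double bond and C6-C4 drops to a single bond. So the boron walks from the methylene end to the carbon with the aryl group, and the double bond shifts over to the terminal position. In each product C4 holds the aryl group, a hydrogen, the boron and the new vinyl end, so it becomes a carbon with four different substituents.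

What differs sits on the ring, and the useful grouping is by the place of the substituent relative to the ring carbon attached to C4. Para: the 4-methylphenyl, 4-bromophenyl and 4-cyanophenyl members, the last drawn as `N#Cc1ccc(/C=C/CB2OCCO2)cc1`. Meta: the 3-chlorophenyl and 3-(trifluoromethyl)phenyl members. Both meta positions at once: the 3,5-difluorophenyl member, drawn as `Fc1cc(F)cc(/C=C/CB2OCCO2)c1`. A second cut goes by the attached atom. Bromine, chlorine and fluorine are halogens on the ring, whereas the methyl, cyano and trifluoromethyl groups are each attached through carbon.

Now the forecast made from the drawings alone. The forecaster pictured electron density flowing from the allyl part toward boron during the shift. It reasoned that C4 would take on partial positive character. The forecaster expected that a ring feeding density into C4 would bring the barrier down, and that a ring pulling density away would do the opposite. The forecaster also argued that strongly withdrawing para groups would stabilize the conjugated reactant and so raise the barrier.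

The forecaster judged that the 4-methylphenyl member should have the lowest barrier because its para methyl group would be a mild donor. The 4-bromophenyl member should come next, since the net effect of bromine would be small. The 3-chlorophenyl member should follow, with inductive withdrawal from the meta position and nothing given back. The 3-(trifluoromethyl)phenyl member should stand above that as a stronger withdrawer. The 3,5-difluorophenyl member should be higher again for its two inductive withdrawers. The forecaster argued that the 4-cyanophenyl member should be highest because the cyano group would destabilize the benzylic centre at the transition state and would stabilize the reactant.

Before any energy goes in, the convention for these notes: the level is ωB97M-V/def2-TZVP//B3LYP-D3(BJ)/def2-SVP in the gas phase and the energies are given in electronic energy, unless something else is named; a barrier is counted from the reactant at its lowest located minimum.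

On the sequence of the six barriers, the blind forecast that the barriers would rise in the order the 4-methylphenyl member, the 4-bromophenyl member, the 3-chlorophenyl member, the 3-(trifluoromethyl)phenyl member, the 3,5-difluorophenyl member and the 4-cyanophenyl member stays open: the calculation does not settle it: in rising order of the barrier in electronic energy above the reactant at its lowest located minimum at ωB97M-V/def2-TZVP//B3LYP-D3(BJ)/def2-SVP in the gas phase: the 3-chlorophenyl member, 40.4 kcal/mol, and the 4-cyanophenyl member, 40.4 kcal/mol, and the 4-methylphenyl member, 40.4 kcal/mol, and the 3,5-difluorophenyl member, 40.5 kcal/mol, and the 3-(trifluoromethyl)phenyl member, 40.5 kcal/mol, and the 4-bromophenyl member, 40.5 kcal/mol, about the same. The spread over the series comes to a range of 0.1 kcal/mol between the lowest and the highest value of the barrier in electronic energy above the reactant at its lowest located minimum at ωB97M-V/def2-TZVP//B3LYP-D3(BJ)/def2-SVP in the gas phase in the series.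

Next question: what else changes from member to member? One quantity at a time, beginning with the reaction energy.

In rising order of the reaction energy in electronic energy between the separate, relaxed molecules of the two sides at ωB97M-V/def2-TZVP//B3LYP-D3(BJ)/def2-SVP in the gas phase: the 3-(trifluoromethyl)phenyl member, 4.3 kcal/mol, and the 3-chlorophenyl member, 4.3 kcal/mol, and the 3,5-difluorophenyl member, 4.4 kcal/mol, and the 4-methylphenyl member, 4.4 kcal/mol, and the 4-bromophenyl member, 4.5 kcal/mol, and the 4-cyanophenyl member, 4.5 kcal/mol, about the same.

Now the geometry at the saddle point, meaning the two bonds to boron. For everything from here on, by bond order is meant the Wiberg bond order in the IAO basis, by charge the IAO charge, at B3LYP-D3(BJ)/def2-SVP. Back to the template member: B9-C7 at the transition state of the 4-methylphenyl member, 1.92 Å, is longer than B9-C4, 1.83 Å. B9-C7 and B9-C4 are about equally far along at the transition state of the 4-methylphenyl member. The calculation has three of the other members at B9-C4 at 1.84 Å and B9-C7 at 1.92 Å at the transition state of the 3,5-difluorophenyl member, B9-C4 at 1.84 Å and B9-C7 at 1.92 Å at the transition state of the 3-(trifluoromethyl)phenyl member and B9-C4 at 1.83 Å and B9-C7 at 1.92 Å at the transition state of the 3-chlorophenyl member. The remaining pair shows B9-C4 at 1.83 Å and B9-C7 at 1.92 Å at the transition state of the 4-bromophenyl member and B9-C4 at 1.85 Å and B9-C7 at 1.93 Å at the transition state of the 4-cyanophenyl member. The transition state is central in all six members.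

Then the charge on C4, the atom that carries the aryl group. At the start of the path the computed values are a charge of -0.15 e on C4 at the reactant end of the path for the 4-methylphenyl member, a charge of -0.16 e on C4 at the reactant end of the path for the 3,5-difluorophenyl member and a charge of -0.16 e on C4 at the reactant end of the path for the 4-cyanophenyl member. The other three members show a charge of -0.16 e on C4 at the reactant end of the path for the 3-chlorophenyl member, a charge of -0.16 e on C4 at the reactant end of the path for the 4-bromophenyl member and a charge of -0.16 e on C4 at the reactant end of the path for the 3-(trifluoromethyl)phenyl member. Across the series the barrier in electronic energy above the reactant at its lowest located minimum at ωB97M-V/def2-TZVP//B3LYP-D3(BJ)/def2-SVP in the gas phase shows no usable straight-line relation with the charge on C4 at the reactant end of the path.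

Moving along the path to the saddle point, the calculation shows a charge of -0.22 e on C4 at the transition state of the 4-methylphenyl member and a charge of -0.22 e on C4 at the transition state of the 4-cyanophenyl member. In both members C4 has become more negative, so the forecaster's guess that it would take on partial positive character does not hold for these charges. On the atom that the boron leaves, the same two members have a charge of -0.34 e on C7 at the transition state of the 4-methylphenyl member and a charge of -0.33 e on C7 at the transition state of the 4-cyanophenyl member. The boron itself carries a charge of 0.50 e on B9 at the transition state of the 4-methylphenyl member and a charge of 0.50 e on B9 at the transition state of the 4-cyanophenyl member.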